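Take `C/[CH:3]=[N:5]\[C:2](O)(O)[NH:7]C>>C[CH:3]([N:5]=[C:2](O)O)[NH:7]C` and read off what sits on the reacting atoms: C3 carries a methyl group and a hydrogen, C2 carries two hydroxy groups, and N7 carries a methyl group and a hydrogen. What changes in this step is this: a carbon-nitrogen bond forms, a carbon-nitrogen bond breaks, a carbon-nitrogen single bond becomes a double bond and a carbon-nitrogen double bond becomes a single bond; the class of this step holds steps that start from one molecule, taken from a public data set and computed anew, that share one pattern of such changes with it. The class takes in which changing bonds share an atom and leaves out all else in a structure; in size the members go up to 10 non-hydrogen atoms. What do you have in the reactant? You have an imine: C3 is double-bonded to N5, N5 is singly bonded to C2, and C2 holds three more heteroatoms, the two hydroxy oxygens and N7. Which group changes its partner? It is the methylamino group, whose nitrogen is N7: it starts on C2 and ends on C3, on the other side of N5. Which bonds change, then? N7-C3 forms and C2-N7 breaks, while C3-N5 drops to a single bond and C2-N5 rises to a double bond. How are the reacting atoms arranged at the saddle point? C2, N5, C3 and N7 form a ring of four atoms there. In the product, C3 is a saturated carbon bearing N7 and N5 beside its methyl group and hydrogen, and C2 bears its two hydroxy groups and a double bond to N5. On geometries from B3LYP-D3(BJ)/def2-SVP throughout: electronic energies in the gas phase, with barriers from the minimum at the reactant end of the path. 46.9 kcal/mol at B3LYP/def2-SVP, 46.5 kcal/mol at B3LYP-D3(BJ)/def2-SVP: this step's barrier moves by -0.4 kcal/mol between the two. Among the 116 steps of its class computed alike the median move is -0.7 kcal/mol; between -2.3 kcal/mol and 0.0 kcal/mol lie eight of ten: this step lies inside that span. The class's median move, -0.7 kcal/mol, is smaller than the allowance, so it is the allowance that counts; take the barrier at B3LYP/def2-SVP of a next step computed alike and add the median of its class; the barrier at B3LYP-D3(BJ)/def2-SVP should lie within 1.6 kcal/mol of that: in the class itself that held for eight of ten or more of the steps. Taken as it is, this step's barrier at B3LYP/def2-SVP misses the one at B3LYP-D3(BJ)/def2-SVP by 0.4 kcal/mol; the sum with the median, 46.2 kcal/mol, is 0.3 kcal/mol off, within the allowance. The 116 steps counted include this step.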